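`c1ccc([CH:1]=[N+:9]=[N-:8])cc1.C/[CH:6]=[CH:4]\C=O`

Student: How does this diazo compound add across the double bond of the aldehyde, and where on the path does the top of the climb lie?

Tutor: Let us begin with the ring of atoms in which the bonds change. The reacting atoms form a ring of five: C1, N9, N8, C4 and C6. Here is the reaction as drawn: `c1ccc([CH:1]=[N+:9]=[N-:8])cc1.C/[CH:6]=[CH:4]\C=O>>C[C@H:6]1[C@H:1](c2ccccc2)[N:9]=[N:8][C@H:4]1C=O`. As drawn, from left to right, this step is a 1,3-dipolar cycloaddition of a diazo compound to an alkene.

Take the partners one at a time. In `c1ccc([CH:1]=[N+:9]=[N-:8])cc1`, C1 carries a hydrogen and the phenyl ring and is doubly bonded to N9. N9 bears the formal plus charge and is doubly bonded to the terminal N8, which bears the formal minus charge. In `C/[CH:6]=[CH:4]\C=O`, C6 carries the methyl group, C4 carries the aldehyde group, and a double bond joins C6 and C4. In `C[C@H:6]1[C@H:1](c2ccccc2)[N:9]=[N:8][C@H:4]1C=O`, C1 is joined to C6 and N8 is joined to C4, which closes a ring of five atoms with a double bond between N8 and N9. Two bonds form, C1-C6 and N8-C4. C1-N9 drops to a single bond. C6-C4 drops to a single bond as well. The transition state is s-cis: the carbonyl group on C4 has its oxygen on the same side of its bond to C4 as the double bond C6-C4.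

Now we can walk along the path, and two conventions come with it. Here, unless something else is named, an energy here is an electronic energy at B3LYP-D3(BJ)/def2-SVP in the gas phase and a barrier is counted from the complex of the two partners. Also, bond orders are Wiberg bond orders in the IAO basis.

Watch two pairs of atoms, C1 with C6 and N8 with C4. 27% into the stretch of the path in which the bonds change, the electronic energy at B3LYP-D3(BJ)/def2-SVP in the gas phase stands at 14.0 kcal/mol above the complex of the two partners; C1-C6 is 2.28 Å long (bond order 0.24), N8-C4 is 2.50 Å long (0.13).

Where does the transition state lie? The transition state lies at 40% of the stretch of the path in which the bonds change.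

How high is that saddle point? The climb to it comes out as a barrier of 16.0 kcal/mol at B3LYP-D3(BJ)/def2-SVP in the gas phase, in electronic energy, above the complex of the two partners, beside a barrier of 17.3 kcal/mol at ωB97M-V/def2-TZVP//B3LYP-D3(BJ)/def2-SVP in the gas phase, in electronic energy, above the complex of the two partners.

Is the transition state early or late? Early or late is judged here by the bond orders: on average the two forming bonds have come 36% of their way at the transition state (early under 40%, late over 60%), which makes it early; the place on the way, in per cent of the stretch, is a second measure. The path runs in one stage.

Return to the same pairs, C1 with C6 and N8 with C4. 50% into the stretch of the path in which the bonds change, the electronic energy at B3LYP-D3(BJ)/def2-SVP in the gas phase stands at 14.6 kcal/mol above the complex of the two partners; C1-C6 is 1.96 Å long (bond order 0.59), N8-C4 is 2.29 Å long (0.35).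

At 50% of that stretch the path is not yet at its end: the energy there lies 29.6 kcal/mol above the minimum at the product end of the path. For the whole step the calculation gives a reaction energy of -15.0 kcal/mol at B3LYP-D3(BJ)/def2-SVP in the gas phase, in electronic energy, between the minima at the two ends of the path. With the geometries unchanged, a better level, ωB97M-V/def2-TZVP, gives this step a reaction energy of -25.0 kcal/mol.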